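`CC(C)(c1cccc(Cl)c1)[C:4]#[CH:8].C[S:7][OH:3]>>CC(C)(c1cccc(Cl)c1)[C:4](=[CH2:8])[S@@:7](C)=[O:3]`

`CC(C)(C1CC1)[C:4]#[CH:8].C[S:7][OH:3]>>CC(C)(C1CC1)[C:4](=[CH2:8])[S@:7](C)=[O:3]`

Taken from left to right as drawn, the one reaction is a syn addition of a sulfenic acid to an alkyne over five centres, giving the vinyl sulfoxide and so is the other.

One swap separates the two drawings: the 3-chlorophenyl member carries a 3-chlorophenyl group at the spot where the cyclopropyl member carries a cyclopropyl group. Everything from here on in my notes goes for both members. Left-hand side: two molecules. One is a terminal alkyne, with C4 triple-bonded to C8, one hydrogen on C8, and C4 bonded to a quaternary carbon that bears two methyl groups and the swapped group. The other is the sulfenic acid: a methyl group on S7, S7 bonded to O3, O3 bonded to H3. Right-hand side: one molecule, the vinyl sulfoxide. Two bonds are new, C8-H3 and C4-S7. One is gone, O3-H3. C8 is now a terminal methylene carbon with two hydrogens, and C8-C4 is drawn double where the left-hand side has it triple. The sulfur-oxygen bond is drawn double on the right-hand side, single on the left. Placement of the swap, worth remembering: the swapped group is bonded to the quaternary carbon, and that carbon is bonded to C4. On both sides, then, the quaternary carbon is the neighbour of a reacting atom, and the swapped group stands one atom beyond it, on no atom whose bonds change but on a neighbour of one.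

A difference of 1.0 kcal/mol or less is too close to call; above that, the lower reaction energy is the more negative or less positive one; for both members the reaction energy is taken between the separate, relaxed molecules of the two sides, right-hand side less left-hand side; structures are not part of the comparison: reactants and products are the gas-phase ones in both media; the level B3LYP-D3(BJ)/def2-SVP and electronic energy are common to the four reaction energies.

The 3-chlorophenyl member's reaction energy in the gas phase amounts to -27.6 kcal/mol, the cyclopropyl member's to -24.3 kcal/mol; the difference comes to 3.3 kcal/mol, and the lower value belongs to the 3-chlorophenyl member.

The 3-chlorophenyl member has a reaction energy of -26.9 kcal/mol in a conductor-like polarizable continuum model of acetonitrile, the cyclopropyl member one of -24.2 kcal/mol: a difference of 2.7 kcal/mol, and the 3-chlorophenyl member lies lower.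

Subtracting the 3-chlorophenyl member's reaction energy from the cyclopropyl member's gives the energy of a formal exchange: the cyclopropyl member's reaction forwards, the 3-chlorophenyl member's backwards.

The step from the gas phase to the conductor-like model of acetonitrile changes the reaction energy of the 3-chlorophenyl member by +0.7 kcal/mol and that of the cyclopropyl member by +0.1 kcal/mol; the difference between the two changes by 0.6 kcal/mol, from +3.3 kcal/mol to +2.7 kcal/mol.

Within the class (217 counted pairs from 172 reactions), the median sizes are 0.7 kcal/mol for the shift of a reaction energy and 0.5 kcal/mol for the change of a difference; in eight pairs out of ten the change stays at 0.9 kcal/mol or less; for the 144 pairs that can be ranked in the gas phase, the ranking in the conductor-like model of acetonitrile is the same in 133, reversed in none and too close to call in 11; this pair was itself counted.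

For one more pair from the class, take the difference in the conductor-like model of acetonitrile to be its value in the gas phase: within 0.9 kcal/mol of that value eight times out of ten; the ranking is kept in 133 of 144 ranked pairs; one reaction energy alone shifts by 0.7 kcal/mol in the median, more than the 0.5 kcal/mol of a difference but short of double; the counts compare one setting with the other and give no verdict on the continuum model.

Carried over unchanged, this pair's difference would be off by 0.6 kcal/mol, within the 0.9 kcal/mol allowed; the 3-chlorophenyl member stays the lower member, in the gas phase and in the conductor-like model of acetonitrile.

How often such an estimate holds was counted on some computed cases of the class; for further cases it may hold less often.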